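`c1ccc(C[C@H:2]2[CH:6]=[CH:4][CH2:3]2)cc1>>c1ccc(C/[CH:2]=[CH:6]/[CH:4]=[CH2:3])cc1`

`c1ccc([C@H:2]2[CH:6]=[CH:4][CH2:3]2)nc1>>c1ccc(/[CH:2]=[CH:6]/[CH:4]=[CH2:3])nc1`

The two reactions shown share their class: either one, taken from left to right as drawn, is an electrocyclic ring opening of a cyclobutene.

Common to both reactions are the reacting atoms C2, C3, C4 and C6 and every change in their bonds. The left-hand side of each reaction is a cyclobutene with one substituent, a four-membered ring that holds one carbon-carbon double bond. The right-hand side of each is an open chain with two carbon-carbon double bonds. The ring bond C2-C3 breaks, so C2 and C3 become the two ends of the four-carbon unit, and C3 is a terminal methylene on the right-hand side. C6-C4, the double bond of the ring, drops to a single bond. C2-C6 rises to a double bond, and C4-C3 rises to a double bond. The one group that is changed stands on C2 on both sides, so it sits on an atom whose bonds change: on the left-hand side C2 is the ring carbon that bears it, and on the right-hand side C2 is the chain carbon double-bonded to C6. In the benzyl member, a methylene carbon is bonded to C2 and carries a benzene ring, which stands one atom removed from C2. In the 2-pyridyl member, the pyridine ring is bonded directly to C2, through the ring carbon next to its nitrogen.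

Neither kind of energy has structures of its own: structures and harmonic frequencies are those of B3LYP-D3(BJ)/def2-SVP; which member has the lower, that is the more negative, reaction energy is said only for differences above 1.0 kcal/mol; the level B3LYP-D3(BJ)/def2-SVP and the gas phase are common to the four reaction energies; one definition serves both members: right-hand side less left-hand side, taken between the reactant and the product, each at its lowest located minimum; in the zero-point-corrected energy each molecule's electronic energy is raised by the zero-point energy of its harmonic vibrations.

In electronic energy the reaction energy of the benzyl member is -12.9 kcal/mol and that of the 2-pyridyl member -18.0 kcal/mol: a difference of 5.1 kcal/mol, and the 2-pyridyl member lies lower.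

The reaction energies in the zero-point-corrected energy are -13.8 kcal/mol (the benzyl member) and -18.5 kcal/mol (the 2-pyridyl member): a difference of 4.7 kcal/mol, and the 2-pyridyl member lies lower.

Run the 2-pyridyl member's reaction forwards and the benzyl member's backwards, on paper: the energy of that exchange is the 2-pyridyl member's reaction energy less the benzyl member's.

On going from electronic energy to the zero-point-corrected energy the reaction energy of the benzyl member shifts by -0.9 kcal/mol, the one of the 2-pyridyl member by -0.5 kcal/mol; that takes the difference from -5.1 kcal/mol to -4.7 kcal/mol: a change of 0.4 kcal/mol.

For 177 counted pairs from 120 reactions of the class, one reaction energy shifts by 0.8 kcal/mol and a pair's difference by 0.2 kcal/mol (median sizes); in eight pairs out of ten the difference changes by 0.3 kcal/mol at most; for the 114 pairs that can be ranked in electronic energy, the ranking in the zero-point-corrected energy is the same in 111, reversed in none and too close to call in 3; this pair is one of the pairs counted for the class.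

On a further pair from this class, no correction is applied: the difference in electronic energy is taken over in the zero-point-corrected energy, and eight times out of ten that misses by 0.3 kcal/mol or less; of the 114 ranked pairs the ranking survives in 111; a difference changes by 0.2 kcal/mol in the median, a reaction energy on its own shifts by 0.8 kcal/mol: at least twice as much; the accuracy of the harmonic treatment is not what these counts test.

This pair's own difference changes by 0.4 kcal/mol between the two settings, outside the rule's 0.3 kcal/mol; the ranking is the same both times: the 2-pyridyl member lies lower in electronic energy and in the zero-point-corrected energy.

How often such an estimate holds was counted on some computed cases of the class; for further cases it may hold less often.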